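Notes on one step: `FC(F)(F)O[C:4](COC/[CH:2]=[CH:7]/[CH:6]=[CH2:5])=[CH2:9]>>FC(F)(F)O[C@:4]12COC[C@H:2]1[CH:7]=[CH:6][CH2:5][CH2:9]2`.

The forecaster pictured two rings closing in this step, a six-membered carbocycle and a five-membered ether ring built from the tether. The step drawn here, read from left to right, is an intramolecular Diels-Alder reaction.

Reading the drawing, to fix the atoms in my head. The diene runs C2, C7, C6, C5, with C5 as its methylene end. The tether leaves C2 and reaches C4 through a methylene, an oxygen and another methylene. C4 carries the tether and the trifluoromethoxy group, and C9 is a bare methylene end. C5-C9 and C2-C4 form. C6-C7 rises to a double bond, while C5-C6, C7-C2 and C9-C4 each drop to a single bond.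

Now the forecast. The forecaster reasoned that the oxygen on C4 would donate some electron density into the double bond, and that the trifluoromethyl group on that oxygen would pull much of it back. It thought the alkene would be only mildly polarized and not strongly activated. It expected a barrier of the ordinary kind for a thermal reaction between such partners. The forecaster expected the tether to lower that barrier somewhat, and it expected the cis junction of the five-membered ring to raise it a little.

For the two new bonds, the forecaster reasoned that the bond to the substituted, oxygen-bearing C4 would be held back. It expected C5-C9 to be shorter than C2-C4 at the transition state, with the tether too weak a constraint to reverse this. It expected both lengths to lie in the usual range for partly formed carbon-carbon bonds, and it concluded that the transition state would be central, midway between reactant and product.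

On to the calculation. Unless something else is named, barriers are counted from the minimum at the reactant end of the path and given in electronic energy, in the gas phase, at PBE0-D3(BJ)/def2-TZVP//B3LYP-D3(BJ)/def2-SVP.

For the climb, the calculation gives a 15.4 kcal/mol barrier above the minimum at the reactant end of the path, in electronic energy at PBE0-D3(BJ)/def2-TZVP//B3LYP-D3(BJ)/def2-SVP in the gas phase. The blind forecast of 25.0 kcal/mol for the barrier in electronic energy above the minimum at the reactant end of the path at PBE0-D3(BJ)/def2-TZVP//B3LYP-D3(BJ)/def2-SVP in the gas phase turned out 9.6 kcal/mol too high. Next comes a reaction energy that comes to -48.1 kcal/mol between the minima at the two ends of the path, in electronic energy at PBE0-D3(BJ)/def2-TZVP//B3LYP-D3(BJ)/def2-SVP in the gas phase.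

Now the geometry of the saddle point. The optimised structure has C5-C9 at 2.18 Å at the transition state. The forecast of 2.15 Å for C5-C9 turned out 0.03 Å too short, which counts as a hit. The other new bond sits in that structure with C2-C4 at 2.31 Å. The forecast of 2.40 Å for C2-C4 turned out 0.09 Å too long, which counts as a hit. At the opposite end of the path stand C5-C9 at 1.53 Å at the product end of the path and C2-C4 at 1.54 Å.

How far have the bonds come? By bond order is meant the Wiberg bond order in the IAO basis, by charge the IAO charge, at B3LYP-D3(BJ)/def2-SVP. The saddle point carries C5-C9 with a bond order of 0.40 at the transition state and C2-C4 with a bond order of 0.29. Around the old framework the computed structure has C6-C7 with a bond order of 1.37, C5-C6 with a bond order of 1.49 and C7-C2 with a bond order of 1.52. The alkene partner contributes C9-C4 with a bond order of 1.50. Along the path the bonds change in one stage, and the pair of new bonds comes with a synchronicity of 0.86 at the transition state. C5-C9 stands at 39% of its change in bond order at the transition state, and C2-C4 stands at 29% of its change in bond order. On average the two forming bonds stand at 34% of their change in bond order. Where the saddle point sits on the path: the blind forecast that the transition state would be central does not hold: the transition state is early.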